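`CC(C)(C)O[C:9]#[C:7][CH2:5][O:2][CH:8]=[CH2:3]`

A: The tert-butoxy group sits on C9, one end of the triple bond C7-C9. The other end, C7, carries the methylene carbon C5, and C5 is joined to O2, which bears the vinyl group made of C8 and C3. The step as drawn is `CC(C)(C)O[C:9]#[C:7][CH2:5][O:2][CH:8]=[CH2:3]>>CC(C)(C)O[C:9]([CH2:3][CH:8]=[O:2])=[C:7]=[CH2:5]`.

B: Which carbon on the left finds a new partner on the right?

A: C3, the methylene end of the vinyl group, is bonded to C9 in the product, so C3-C9 forms.

B: And O2? On the left it links C5 and C8.

A: On the right O2 is bonded to C8 alone, so O2-C5 breaks and C8-O2 rises to a double bond. The product carries an aldehyde group, and C3 links that group to C9.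

B: What becomes of the vinyl double bond and the triple bond?

A: C3-C8 drops to a single bond and C7-C9 drops to a double bond. C5-C7 rises to a double bond, so C5, C7 and C9 form an allene, with the tert-butoxy group still on C9.

B: So one bond forms, one breaks, and four more change between single, double and triple. How are the reacting atoms connected at the saddle point?

A: At the transition state they form a ring of six atoms: C3, C8, O2, C5, C7, C9, and back to C3.

B: Does the tert-butoxy group belong to that ring?

A: Its oxygen is bonded to C9 and stands outside the ring, and no bond of the group changes in this step.

B: How high is the barrier for this rearrangement?

A: Energies are electronic, at B3LYP-D3(BJ)/def2-SVP; the barrier is counted from the minimum at the reactant end of the path; each number in a solvent rests on single points at the gas-phase geometries and is set against the gas phase; 0.5 kcal/mol or less counts as about the same. The calculation gives a barrier of 26.1 kcal/mol in the gas phase for this step.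

B: With the conductor-like model, acetonitrile lowers the barrier by 0.1 kcal/mol; toluene leaves it unchanged to the tenth of a kcal/mol: both count as about the same as in the gas phase.

A: With SMD, acetonitrile lowers the barrier by 0.4 kcal/mol; toluene lowers it by 0.5 kcal/mol: both count as about the same as in the gas phase.

B: For each solvent the two continuum models, the conductor-like one and SMD, give barriers within 0.5 kcal/mol of each other.

A: Charges are IAO charges.

B: The labelled atoms are C3, C8, O2, C5, C7 and C9, the chain that runs from the vinyl end through the ether oxygen to the alkyne carbon bearing the tert-butoxy group; at them C3-C9 forms, O2-C5 breaks, C8-O2 rises to a double bond, C5-C7 rises to a double bond, C3-C8 drops to a single bond and C7-C9 drops to a double bond.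

A: The labelled atoms bear 0.17 e more charge, whatever its sign, at the transition state than at the reactant end of the path. Take 100 steps computed alike whose labelled atoms bear over 0.10 e more charge, signs aside, at the transition state: acetonitrile in the conductor-like model lowers the barrier in 64 of them, leaves it about the same in 20 and raises it in 16; this step is among the 20 with about the same barrier; in SMD acetonitrile leaves this step's barrier about the same.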